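Bonds to make, read off `[N-:9]=[N+:2]=[O:8].C1CC([CH:4]=[CH2:5])C1>>C1CC([C@@H:4]2[O:8][N:2]=[N:9][CH2:5]2)C1`: O8-C4 and N9-C5. As drawn, from left to right, this step is a 1,3-dipolar cycloaddition of nitrous oxide to an alkene. Nitrous oxide is a three-atom chain, N9 to N2 to O8, drawn with two double bonds, the negative formal charge on the terminal N9 and the positive one on the central N2. The alkene partner is vinylcyclobutane: C4 and C5 share the double bond, C4 bears one hydrogen and the cyclobutane ring, and C5 is a methylene end. Nothing breaks outright: O8-N2 drops to a single bond, and C4-C5 drops to a single bond. New in the product is a neutral five-membered ring of C4, O8, N2, N9 and C5, with both formal charges gone and C4 a stereocentre that carries the cyclobutane ring.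

Both barriers are electronic energies in the gas phase, counted from the separated molecules, on geometries from B3LYP-D3(BJ)/def2-SVP. -2.6 kcal/mol: by so much this step's barrier moves from M06-2X/def2-TZVP, 29.6 kcal/mol, to ωB97M-V/def2-TZVP, 27.0 kcal/mol. The class's own record, 284 steps computed alike: a median move of -2.9 kcal/mol, eight of ten from -3.3 kcal/mol to -2.6 kcal/mol: this step lies at the upper edge of that span. On a next step computed alike the M06-2X/def2-TZVP barrier and the class's median together estimate the barrier that ωB97M-V/def2-TZVP would give, allowance 0.4 kcal/mol: for eight of ten or more of the counted steps the allowance was enough. If nothing is added, this step's barrier at M06-2X/def2-TZVP is 2.6 kcal/mol off the one at ωB97M-V/def2-TZVP; the sum comes to 26.7 kcal/mol with the median, 0.3 kcal/mol away: within the allowance. This step is one of the 284 steps counted.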